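The bonds of this step change in a ring of four atoms at the saddle point, and the reaction as drawn is `C=C[N:3]([C:4](=C)N)[CH2:1][N:2](N)N>>C=C[N:3]=[CH2:1].C=[C:4](N)[N:2](N)N`. A class here gathers steps in which the same bonds change; in this step a carbon-nitrogen bond forms, two carbon-nitrogen bonds break and a carbon-nitrogen single bond becomes a double bond; its fellow members are steps that start from one molecule, from a public data set, recomputed here. Of a structure only the changing bonds, and which of them have an atom in common, decide on membership; 10 non-hydrogen atoms is the largest member's size.

The starting material, `C=C[N:3]([C:4](=C)N)[CH2:1][N:2](N)N`, is one open-chain neutral molecule of five carbons and five nitrogens. At its centre stands N3, a tertiary amine nitrogen with three carbon neighbours: a vinyl group, C4 and C1. C4 is an alkene carbon, carrying a double bond to a methylene end and a single bond to an amino group. C1 is a methylene carbon with two hydrogens, and it links N3 to N2. N2 bears two amino groups, which makes it the middle nitrogen of a run of three. The pair that gets joined, N2 and C4, stand three bonds apart along the chain N2, C1, N3, C4.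

N2-C1 breaks and C4-N3 breaks, and the one molecule becomes two neutral products. C1-N3 rises to a double bond in `C=C[N:3]=[CH2:1]`, three carbons and one nitrogen, where N3 bears the vinyl group and C1 is a methylene end on that double bond. N2-C4 forms in `C=[C:4](N)[N:2](N)N`, two carbons and four nitrogens, where C4 bears N2, its amino group and its methylene end, and N2 bears C4 and its two amino groups.

Measured from the minimum at the reactant end of the path, the two barriers share one level, B3LYP-D3(BJ)/def2-SVP in the gas phase, which also gave geometries and harmonic frequencies; in this class one molecule passes through the saddle point. A barrier with zero-point energy is the electronic barrier plus the change in the energy that vibrations retain at absolute zero. This step's barrier is 59.8 kcal/mol in electronic energy and 57.5 kcal/mol with zero-point energy: a correction of -2.3 kcal/mol. The class is counted over 156 steps: their median correction is -2.5 kcal/mol, and four in five of them fall between -3.6 kcal/mol and -1.6 kcal/mol; the step told here lies inside that range. For a further step of the class: its electronic barrier less 2.5 kcal/mol, margin 1.1 kcal/mol: enough in at least four of five counted steps. Tried on this step: 59.8 kcal/mol with 2.5 kcal/mol taken off comes to 57.3 kcal/mol; the calculation gives 57.5 kcal/mol: 0.2 kcal/mol off, inside the margin.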